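Problem as set. Take the fragmentation `C=[C:6](/[C:1](N)=[CH:4]\C)[CH:2](O)[NH2:3]>>[H]/[N:3]=[CH:2]\O.C=[C:6]=[C:1](N)[CH2:4]C`, in which one molecule gives two. How high is the barrier, and what are the C4-H3, N3-H3 and C2-C6 distances at the transition state? The convention for the answer: barriers are counted from the reactant as the data set optimised it on its own; unless something else is named they are given in electronic energy, in the gas phase, at B3LYP-D3/TZVP. The RGD1 data set gives the energies, at B3LYP-D3/TZVP; ours, on the set's geometries, are the bond orders and charges, at B3LYP-D3(BJ)/def2-SVP; the set assigned the saddle point to this reaction with a trained classifier, and it reports no path followed from it at a DFT level.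

Solution. I read the structures before anything else. The reactant `C=[C:6](/[C:1](N)=[CH:4]\C)[CH:2]([NH2:3])O` has a carbon, C2, that carries a hydroxyl group and the amino nitrogen N3, and C2 is bonded to C6. C6 is bonded to C1, and C1 is double-bonded to C4. H3 sits on N3. On the product side there are `[H]/[N:3]=[CH:2]\O` and `C=[C:6]=[C:1](N)[CH2:4]C`. Comparing the drawings gives the bookkeeping. C4-H3 forms. N3-H3 breaks. C2-C6 breaks. C2-N3 rises to a double bond, C1-C6 rises to a double bond, and C1-C4 drops to a single bond. Counting H3, N3, C2, C6, C1 and C4 gives a ring of six reacting atoms at the transition state.

What would one guess from the structures alone? The forecaster pictured a cyclic hydrogen shift with cleavage of the carbon-carbon bond. It reasoned that the oxygen on C2 should help the growing carbon-nitrogen double bond, and that the amino group on C1 should help the allene carbon. The forecaster argued that two things would push the barrier up: a bond from nitrogen to hydrogen has to be given up, and the cumulated product should be costly. The forecaster concluded that the substituents would pull the barrier back down somewhat. For the geometry, the forecaster reasoned that the costly allene should make the transition state late, so that the hydrogen should lie further toward carbon than in a symmetric transfer.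

Now the height. For this case the calculation gives a 52.6 kcal/mol barrier in electronic energy at B3LYP-D3/TZVP in the gas phase (above the reactant as the data set optimised it on its own). On the barrier: the blind forecast of 35.0 kcal/mol for the barrier in electronic energy at B3LYP-D3/TZVP in the gas phase (above the reactant as the data set optimised it on its own) came out 17.6 kcal/mol too low. The balance between the two sides comes out as a 25.8 kcal/mol reaction energy in electronic energy at B3LYP-D3/TZVP in the gas phase (between the molecules of the two sides, each as the data set optimised it on its own). For the way back the calculation gives a 26.8 kcal/mol reverse barrier in electronic energy at B3LYP-D3/TZVP in the gas phase (above the separate products, each as the data set optimised it on its own).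

Next question: where is H3 in the saddle-point picture? The calculation puts it at a C4-H3 distance of 1.16 Å at the transition state and an N3-H3 distance of 1.83 Å. On the forming bond: the forecast of 1.42 Å for C4-H3 came out 0.26 Å too long. On the breaking bond to nitrogen: the forecast of 1.30 Å for N3-H3 came out 0.53 Å too short.

Then the carbon-carbon bond, where the calculation gives a C2-C6 distance of 1.76 Å. How do the three bonds look on one scale? A note to self on the scale used: the charges are IAO charges and the bond orders are of Wiberg's kind, in the IAO basis, at B3LYP-D3(BJ)/def2-SVP on the data set's geometries. On the hydrogen transfer: C4-H3 has made 79% of its change in bond order at the transition state, and N3-H3 has made 82% of its change in bond order. On the cleavage: C2-C6 has made 33% of its change in bond order. Side by side in that one picture, at the transition state, C2-C6 is less advanced than C4-H3, and N3-H3 is further along than C2-C6 at the transition state. The ring bonds that only change order show C2-N3 with a bond order of 1.37 at the transition state, C1-C6 with a bond order of 1.22 and C1-C4 with a bond order of 1.12. Over the forming and breaking bonds, the three forming and breaking bonds have made 65% of their change in bond order on average, and this is a late transition state.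

In short: a barrier of 52.6 kcal/mol in electronic energy at B3LYP-D3/TZVP in the gas phase (above the reactant as the data set optimised it on its own); C4-H3 at 1.16 Å and N3-H3 at 1.83 Å and C2-C6 at 1.76 Å at the transition state.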